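I look at the drawn structures and nothing else to begin with. The methyl member is `C=[CH:6][N:7](C)[C:3](=O)[NH2:1]`, the hydrogen member is `C=[CH:6][NH:7][C:3](=O)[NH2:1]`. In both, N7 carries the vinyl carbon C6 and the carbonyl carbon C3. C3 carries the amino nitrogen N1. The one group that varies sits on N7 itself, an atom that gives up a bond.

What must change? N1-C6 forms. N7-C6 breaks. C3-N1 breaks. The reacting atoms N1, C3, N7 and C6 make a ring of four atoms at the transition state. The products are the vinylamine `C=CN` in both cases, with `CN=C=O` beside it for methyl and `N=C=O` for hydrogen.

Now the expectation from the structures alone. The forecaster reasoned that a methyl group would push electron density onto N7. It thought this would help N7 release C6 and would stabilise the growing double-bond character between N7 and C3. The forecaster also argued that the methyl group would twist the vinyl group in the reactant and would weaken the conjugation of N7 with the carbonyl group. The methyl reactant would then be somewhat destabilised. The forecaster judged that both effects would point one way, and it expected the methyl member to have the lower barrier by a small gap.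

I need energies now, and I fix the convention: the level is B3LYP-D3/TZVP in the gas phase and the energies are given in electronic energy, unless something else is named; a barrier is counted from the reactant as the data set optimised it on its own. The energies are the RGD1 data set's own, at B3LYP-D3/TZVP; the set assigned each saddle point to its reaction with a trained classifier and reports no path followed from any of them at a DFT level; bond orders and charges are ours, at B3LYP-D3(BJ)/def2-SVP on the data set's geometries. On which member sits where: the blind forecast that the methyl member would have the lower barrier holds: the barrier in electronic energy at B3LYP-D3/TZVP in the gas phase (above the reactant as the data set optimised it on its own) for the methyl member, 70.4 kcal/mol, is lower than that for the hydrogen member, 74.8 kcal/mol. As for the size of the gap, the blind forecast of 2.0 kcal/mol for the gap by which the methyl member would lie below the other, both barriers taken in electronic energy at B3LYP-D3/TZVP in the gas phase (above the reactant as the data set optimised it on its own), came out 2.4 kcal/mol too small. I commit to the difference as computed: the barrier in electronic energy at B3LYP-D3/TZVP in the gas phase (above the reactant as the data set optimised it on its own) of the methyl member lies 4.4 kcal/mol below that of the hydrogen member.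

Next I ask where the step ends. In the calculation, the reaction energy in electronic energy at B3LYP-D3/TZVP in the gas phase (between the molecules of the two sides, each as the data set optimised it on its own) for the hydrogen member, 20.5 kcal/mol, and that for the methyl member, 20.9 kcal/mol, are about the same.

Now the picture at each saddle point. One definition before that: by bond order is meant the Wiberg bond order in the IAO basis, by charge the IAO charge, at B3LYP-D3(BJ)/def2-SVP on the data set's geometries. I clear away what the two share: the two members are about the same in the share of its change in bond order that N1-C6 has made, the share of its change in bond order that N7-C6 has made, the charge on C6, the charge on C3 and the charge on N1, all at the transition state. On position, the transition state is central in both members.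

The varied group stands on N7. I ask about the charge there. The population analysis says that the charge on N7 at the transition state of the hydrogen member, -0.43 e, is more negative than that at the transition state of the methyl member, -0.26 e.

N7 is bonded to C3. The next bond I ask about is C3-N1. For that bond, the share of its change in bond order that C3-N1 has made at the transition state of the methyl member, 34%, is larger than that at the transition state of the hydrogen member, 25%.

I finish with each member's own two bonds at N1. For methyl, at the transition state of the methyl member, N1-C6 is further along than C3-N1. For hydrogen, at the transition state of the hydrogen member, N1-C6 is further along than C3-N1.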